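The frame stays the same on both sides of this step, and that is the place to start on your question of how this amide turns. Here is the molecule: `[CH2:5]1C2([CH2:4][N:3]1[C:6](=[O:2])[CH2:1]C)CC(NC(=O)c1onc(c1)-c1ccccc1)C2`. No bond forms or breaks: this is a turn about the carbon-nitrogen bond in a tertiary amide. N3 sits in a four-membered ring with C4 and C5, and the far corner of that ring is a spiro carbon shared with a cyclobutane. Across the cyclobutane hangs a secondary amide leading to an isoxazole, and the isoxazole carries a phenyl ring. Outside the ring, N3 is bonded to the carbonyl carbon C6, which holds O2 and an ethyl group that begins at C1. Behind both geometries and energies stands the neural network potential OrbMol v2. Picture C6-N3 as an axle, with O2 and C1 at one end and the ring bonds N3-C4 and N3-C5 at the other. The ring swings about that axle and takes the spiro frame and the far amide along with it. At the outset C5 stands on the side of O2, and at the finish C4 does. C5 and C4 are alike in the drawing, so any gap between the ends comes from the shape of the rest.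

The drawing leaves several things open. Does the axle stretch on the way up? Does N3 stay flat or fold its three bonds? Where do C4 and C5 stand when the turn is halfway done? What does the climb cost, and does one end lie lower than the other?

Take the axle first. C6-N3 is 1.36 Å at the outset, 1.44 Å at the top and 1.36 Å at the finish. C6-O2 moves from 1.22 Å through 1.20 Å at the top to 1.22 Å, and at the outset C6-C1 is 1.52 Å, at the top 1.50 Å, at the finish 1.51 Å. Now look at the nitrogen. At the top the sum of the three bond angles at N3 comes to about 320°; it is 351° at the outset and 353° at the finish. At the top both groups on N3 lean toward O2, one on each face of the carbonyl plane. The torsion angle O2-C6-N3-C5 reads 50° at the top, against about 15° at the outset and about 160° at the finish, and the torsion O2-C6-N3-C4 is about 155° at the outset, -52° at the top and about 15° at the finish. The group joined through C1-C6 turns as well.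

The potential mimics ωB97M-V in def2-TZVPD. The energies come from that same path, read point by point. The scale is gas-phase electronic energy, from the first minimum. The turn meets a barrier of 14.4 kcal/mol. The path was followed from one starting conformer. The end minus the start is 0.6 kcal/mol, too little to call one the lower. Just one of the two ways over the top was calculated.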